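Which bonds have to change in `Oc1ccc([C@H:3]2[CH:8]=[CH:6][CH2:9]2)cc1>>Oc1ccc(/[CH:3]=[CH:8]/[CH:6]=[CH2:9])cc1`, and what barrier does this step have?

C3-C9 has to break, and no new pair of atoms becomes bonded: the other changes are changes of bond order, at C3-C8, C6-C9 and C8-C6.

The step drawn here, read from left to right, is an electrocyclic ring opening of a cyclobutene.

Start with the reactant, `Oc1ccc([C@H:3]2[CH:8]=[CH:6][CH2:9]2)cc1`. Its four-membered ring is made of C3, C8, C6 and C9. C8 and C6 share the ring's one double bond, and each of these two carbons bears one hydrogen. C9 is a methylene carbon, bonded to C6 and to C3, and it carries no substituent. C3 is the one stereocentre of the ring: it bears one hydrogen and a benzene ring, and that benzene ring has a hydroxy group at the position para to C3. The substituent on C3 is therefore a para-hydroxyphenyl group, and the other three ring atoms bear hydrogen alone.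

Now take the changes in turn. C3-C9 breaks, so the ring is open, and C3 and C9 become the two ends of a chain of four carbons. C3-C8 rises to a double bond, C6-C9 rises to a double bond, and C8-C6 drops to a single bond. The product is the diene `[CH2:9]=[CH:6]/[CH:8]=[CH:3]/c1ccc(O)cc1`. C9 is now a terminal methylene, C3 bears its hydrogen and the aryl group and is a stereocentre no longer, and the new C3-C8 double bond is drawn trans, with the aryl group and C6 on opposite sides. Neither the hydroxy group nor the benzene ring appears among the bonds that change.

On geometries from B3LYP-D3(BJ)/def2-SVP throughout: electronic energies in the gas phase, with barriers from the reactant at its lowest located minimum. Between B3LYP/def2-SVP and B3LYP-D3(BJ)/def2-SVP this step's barrier moves by 0.0 kcal/mol: from 26.5 kcal/mol to 26.5 kcal/mol. The class's own record, 208 steps computed alike: a median move of -0.7 kcal/mol, eight of ten from -1.0 kcal/mol to +0.1 kcal/mol: this step lies inside that span. A next step of this class computed alike: its barrier at B3LYP/def2-SVP plus the class's median, give or take 0.8 kcal/mol, is what to expect at B3LYP-D3(BJ)/def2-SVP: it held in eight of ten or more of these steps. For this step too the sum came within the allowance: 25.8 kcal/mol, 0.7 kcal/mol from its barrier at B3LYP-D3(BJ)/def2-SVP; with nothing added the two barriers lie 0.0 kcal/mol apart; this step is itself among the 208 steps counted.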